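`CC(C)S[C:1]([O:2][CH2:4][CH:9]=[CH2:7])=[S:8]`

The ring of six atoms in which the bonds change runs C1, O2, C4, C9, C7, S8 and back to C1. I need the drawing to read it: `CC(C)S[C:1]([O:2][CH2:4][CH:9]=[CH2:7])=[S:8]>>CC(C)S[C:1](=[O:2])[S:8][CH2:7][CH:9]=[CH2:4]`. I start on the left. O2 joins C1 to the allyl chain at C4. C4 is bonded to C9, and C9 carries the double bond to C7. S8 is double-bonded to C1, and C1 also holds the sulfur that bears the isopropyl group. Now the right side. S8-C7 forms. O2-C4 breaks. C1-O2 rises to a double bond, and so does C4-C9. S8-C1 drops to a single bond, and so does C9-C7. The step drawn here, read from left to right, is a [3,3] rearrangement of an O-allylic thiono compound to the S-allylic thiolo compound, drawn as one step. At the saddle point the calculation has these six atoms in a chair.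

What I want now is one height, and I have questions about it. From where do I count it? What happens to it at another level? What happens to it in a medium? Where does the step end?

I fix the convention. Unless something else is named, barriers are counted from the reactant at its lowest located minimum and given in electronic energy, in the gas phase, at ωB97M-V/def2-TZVP//B3LYP-D3(BJ)/def2-SVP. On that count the saddle point stands at a barrier of 29.0 kcal/mol above the reactant at its lowest located minimum, in electronic energy at ωB97M-V/def2-TZVP//B3LYP-D3(BJ)/def2-SVP in the gas phase.

One molecule reacts here, and I have two starting points for it. The minimum at the reactant end of the path is the second one. Counted from that point, the calculation has a barrier of 25.3 kcal/mol above the minimum at the reactant end of the path, in electronic energy at ωB97M-V/def2-TZVP//B3LYP-D3(BJ)/def2-SVP in the gas phase.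

Next I turn to the level and hold the structures still. Keeping the structures of the saddle point and of the minima on both sides as B3LYP-D3(BJ)/def2-SVP gave them, the barrier in electronic energy above the reactant at its lowest located minimum in the gas phase is 24.3 kcal/mol at B3LYP-D3(BJ)/def2-SVP, 26.2 kcal/mol at B3LYP/6-31G(d), 23.2 kcal/mol at B3LYP-D3(BJ)/6-31G(d) and 29.0 kcal/mol at ωB97M-V/def2-TZVP.

I measure two of these against the level of the geometry. Set against B3LYP-D3(BJ)/def2-SVP, B3LYP/6-31G(d)//B3LYP-D3(BJ)/def2-SVP raises the barrier, counted from the reactant at its lowest located minimum, by 1.9 kcal/mol; both barriers are in electronic energy in the gas phase. Adding the dispersion term at that basis set changes the comparison: set against B3LYP-D3(BJ)/def2-SVP, B3LYP-D3(BJ)/6-31G(d)//B3LYP-D3(BJ)/def2-SVP lowers the barrier, counted from the reactant at its lowest located minimum, by 1.1 kcal/mol; both barriers are in electronic energy in the gas phase.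

The medium comes last. I have two solvents and two continuum models, which makes four cases. I take the first solvent. At B3LYP-D3(BJ)/def2-SVP, in electronic energy, a conductor-like polarizable continuum model of acetonitrile in place of the gas phase lowers the barrier, counted from the reactant at its lowest located minimum, by 1.4 kcal/mol. Its second model comes next: at B3LYP-D3(BJ)/def2-SVP, in electronic energy, the SMD (solvation model based on density) continuum model of acetonitrile in place of the gas phase lowers the barrier, counted from the reactant at its lowest located minimum, by 1.4 kcal/mol.

I move to the other solvent. At B3LYP-D3(BJ)/def2-SVP, in electronic energy, a conductor-like polarizable continuum model of toluene in place of the gas phase moves the barrier, counted from the reactant at its lowest located minimum, by 0.8 kcal/mol: the two values count as about the same. Its second model comes next again: at B3LYP-D3(BJ)/def2-SVP, in electronic energy, the SMD (solvation model based on density) continuum model of toluene in place of the gas phase moves the barrier, counted from the reactant at its lowest located minimum, by 0.7 kcal/mol: the two values count as about the same.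

Now the end of the step, at the product with its new S8-C7 bond. I note a reaction energy that comes to -15.8 kcal/mol between the minima at the two ends of the path, in electronic energy at B3LYP-D3(BJ)/def2-SVP in the gas phase. I also note a reaction energy that comes to -17.3 kcal/mol between the minima at the two ends of the path, in electronic energy at ωB97M-V/def2-TZVP//B3LYP-D3(BJ)/def2-SVP in the gas phase.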